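A forecaster working blind would have the structures, the bonds that change, the level and the medium in front of it, and it would have no number of the calculation. What lies on the page is this reaction: `C[C:2]([CH:1]=[CH2:6])=[CH2:4].CC/[CH:3]=[N:5]/C>>CC[C@@H:3]1[CH2:4][C:2](C)=[CH:1][CH2:6][N:5]1C`. As drawn, from left to right, this step is a hetero-Diels-Alder reaction of a diene with a heterodienophile. Partner A is `[CH2:6]=[CH:1][C:2](=[CH2:4])C`, which bears C1, C2, C4 and C6, and partner B is `CC/[CH:3]=[N:5]/C`, which bears C3 and N5.

The drawing settles the connections. C2 carries a methyl group, C3 an ethyl group and N5 a methyl group. Two bonds form, C4-C3 and C6-N5, and they close a six-membered ring. C2-C1 rises to a double bond, and C4-C2, C1-C6 and C3-N5 each drop to a single bond.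

The forecaster reasoned that the methyl group on C2 made the diene the electron-rich partner, and it judged the imine the electron-poorer one. It reasoned that the accepting orbital of the imine had its larger lobe on carbon. The forecaster concluded that the carbon-carbon bond should be much more developed at the transition state than the carbon-nitrogen bond. C4-C3 was thought to be the short contact, and C6-N5 was thought to be noticeably longer. The forecaster judged a neutral, unactivated imine a poor dienophile. It expected repulsion from the nitrogen lone pair and weak polarization to add to the barrier. It reasoned that rehybridization would be incomplete at the transition state. The forecaster concluded that the transition state should be central, roughly midway between reactants and product.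

Now to the computed path. The path has a single stage.

The new carbon-carbon bond ends up as C4-C3 measuring 1.56 Å at the product end of the path, and the saddle point on the way there has C4-C3 measuring 2.35 Å at the transition state. The forecast of 2.15 Å for C4-C3 proved 0.20 Å too short.

The ring closes at the other end with C6-N5 measuring 1.47 Å at the product end of the path, and the saddle point has C6-N5 measuring 1.97 Å at the transition state. The forecast of 2.45 Å for C6-N5 proved 0.48 Å too long.

Distances alone leave the electrons out of the account. The charges are IAO charges and the bond orders are of Wiberg's kind, in the IAO basis, at B3LYP-D3(BJ)/def2-SVP. Inside the diene portion, the optimised saddle point has a C2-C1 bond order of 1.35 at the transition state, a C4-C2 bond order of 1.51 and a C1-C6 bond order of 1.42. The old double bond of partner B comes in with a C3-N5 bond order of 1.54. The two molecules carry a net charge of -0.02 e on partner A at the transition state and a net charge of 0.02 e on partner B at the transition state.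

How far have the new bonds come? C4-C3 stands at 32% of its change in bond order at the transition state, and C6-N5 stands at 46% of its change in bond order. The two forming bonds have made 39% of their change in bond order on average, and the calculation adds a synchronicity of 0.82 at the transition state. The blind forecast that the transition state would be central does not hold: this is an early transition state.

That leaves the energy. The level is PBE0-D3(BJ)/def2-SVP//B3LYP-D3(BJ)/def2-SVP in the gas phase, the energies are given in electronic energy and a barrier is counted from the separated molecules, unless something else is named. The step as a whole carries a reaction energy of -42.1 kcal/mol in electronic energy between the separate, relaxed molecules of the two sides at PBE0-D3(BJ)/def2-SVP//B3LYP-D3(BJ)/def2-SVP in the gas phase.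

For the cost of reaching the saddle point, the 23.9 kcal/mol of electronic energy to distort partner A, the 9.3 kcal/mol of electronic energy to distort partner B and the electronic interaction energy of -13.3 kcal/mol between them add up to the barrier of 19.9 kcal/mol in electronic energy above the separated molecules at B3LYP-D3(BJ)/def2-SVP in the gas phase.

Last comes the height of the barrier across the functionals: with the saddle point and the minima on both sides kept as optimised at B3LYP-D3(BJ)/def2-SVP, the barrier in electronic energy above the separated molecules in the gas phase comes to 19.9 kcal/mol at B3LYP-D3(BJ)/def2-SVP, 20.5 kcal/mol at PBE0-D3(BJ)/def2-TZVP, 25.5 kcal/mol at ωB97M-V/def2-TZVP, 26.4 kcal/mol at ωB97X-D/def2-TZVP and 17.9 kcal/mol at PBE0-D3(BJ)/def2-SVP. The blind forecast of 29.0 kcal/mol for the barrier in electronic energy above the separated molecules at PBE0-D3(BJ)/def2-SVP//B3LYP-D3(BJ)/def2-SVP in the gas phase proved 11.1 kcal/mol too high. On the same geometries the more reliable ωB97M-V/def2-TZVP gives this step a reaction energy of -32.4 kcal/mol.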